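As drawn in `O=[C:7]1[O:11][C@H:9]2[CH:3]=[CH:5][C@:1]1(C(F)(F)F)[CH:6]=[C:4]2c1ncco1>>O=[C:7]=[O:11].FC(F)(F)[c:1]1[cH:5][cH:3][cH:9][c:4](-c2ncco2)[cH:6]1`, a trifluoromethyl group sits on C1 of the reactant and a hydrogen on C9, while C4, the neighbour of C9, carries an oxazole ring through the carbon between that ring's nitrogen and oxygen. C1 and C9 are the two stereocentres of the drawing. The carbons C1, C5, C3, C9, C4 and C6 form one ring, which holds the double bonds C5-C3 and C6-C4, with one hydrogen on each of C3, C5 and C6. Across this ring runs a link of two atoms: C1 is joined to the carbonyl carbon C7, C7 to the ring oxygen O11, and O11 to C9. The reactant is one molecule, and it comes apart into two. C1-C7 and C9-O11 break, and C7 leaves with its carbonyl oxygen and O11 as carbon dioxide, where O11-C7 rises to a double bond. What is new in the other product is a benzene ring, in which C1 has three neighbours and bears the trifluoromethyl group, and C9 has three neighbours and bears its hydrogen.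

This reaction's class has a card (a summary in numbers, counted over reactions of one class), which rests on 30 reactions of our own computing; each is, as drawn, a retro-Diels-Alder loss of carbon dioxide from the bicyclic adduct of a 2-pyrone and an alkyne; these reactions all start from the adduct of a 2-pyrone with one group at position 3, and a terminal alkyne; each holds 16 to 22 non-hydrogen atoms in all. All energies here are electronic, at ωB97M-V/def2-TZVP//B3LYP-D3(BJ)/def2-SVP in the gas phase, and a barrier is measured from the minimum at the reactant end of the path. On the card the middle eight tenths of the barriers run from 17.3 kcal/mol to 20.0 kcal/mol, around a median of 18.9 kcal/mol. The card's test on itself: each member is left out in turn and given the median of the others; the mean absolute error is 0.7 kcal/mol, and 97% of the estimates lie within two kcal/mol. The estimate for this reaction is 18.8 kcal/mol: the median of the members beside it. Computed for this reaction itself, the barrier is 20.0 kcal/mol. Held against the range that eight in ten of the card's barriers fill, this barrier lies at its upper edge, within 0.1 kcal/mol of that end. By 1.2 kcal/mol the estimate is too low: a miss larger than the card's mean error, 0.7 kcal/mol. At the saddle point, for C1-C7 the card's middle eight tenths run from 1.76 Å to 1.84 Å, the card's estimate is 1.79 Å, the calculated length 1.83 Å; for C9-O11 the card's middle eight tenths run from 1.86 Å to 1.92 Å, the card's estimate is 1.90 Å, the calculated length 1.89 Å.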